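The forecaster could see the two structures, the bonds that change, the level of theory and the medium; it could see no energy, no length, no bond order and no charge from the calculation. The step is drawn as `C[C:3]#[N+:5][CH2-:2].CCC(=O)[C:4](C)=[CH2:1]>>CCC(=O)[C@@:4]1(C)[C:3](C)=[N:5][CH2:2][CH2:1]1`. As drawn, from left to right, this step is a 1,3-dipolar cycloaddition of a nitrile ylide to an alkene. Partner A is `[CH2-:2][N+:5]#[C:3]C`, which bears C2, C3 and N5, and partner B is `[CH2:1]=[C:4](C)C(=O)CC`, which bears C1 and C4.

In partner A the methylene end C2 carries the formal negative charge and is joined to N5, which carries the formal positive charge. N5 is triply bonded to C3, and C3 bears a methyl group. In partner B the terminal methylene carbon C1 is doubly bonded to C4. C4 bears a methyl group and the carbonyl carbon of a ketone, and it carries no hydrogen. Two bonds form, C3-C4 and C2-C1, and C4-C1 drops to a single bond while C3-N5 drops to a double bond. The drawn product holds a five-membered ring of four carbons and one nitrogen, with one carbon-nitrogen double bond. C4 ends with four carbon neighbours: C1, C3, its methyl carbon and the carbonyl carbon. The path at hand has the s-trans shape, the oxygen of the carbonyl group on C4 lying on the side of its bond to C4 away from the double bond C4-C1.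

The forecaster reasoned that partner A would be electron-rich and partner B electron-poor. It reasoned, probably mistakenly, that the filled orbital of the ylide would be concentrated on C2; in a simple nitrile ylide that orbital is usually largest on the nitrile carbon, here C3. It thought that the empty orbital of partner B would be largest on C1. The forecaster concluded that the meeting of these two orbitals should bring C2-C1 well ahead of C3-C4 at the transition state. It expected C3-C4 to remain the longer contact, because C3 would, on the same probably mistaken premise, be the less nucleophilic carbon and C4 would be the fully substituted alkene carbon. It reasoned that weaker orbital overlap would keep C3 and C4 apart as well. The forecaster assumed that the ketone would lower the empty orbital of partner B. It judged that this would ease the climb from the complex of the two partners. The forecaster pictured long forming bonds and a dipole that would still be almost linear. It expected a ring far from closed and a transition state that would lie early, closer to the reactants than to the product.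

The calculation takes up these points one at a time, geometry first. The path runs in one stage. The optimised saddle point has C3-C4 measuring 2.54 Å at the transition state. The forecast of 2.70 Å for C3-C4 came out 0.16 Å too long. The other forming bond appears as C2-C1 measuring 2.47 Å; the forecast of 2.20 Å for C2-C1 came out 0.27 Å too short. The closed ring then has C3-C4 measuring 1.54 Å at the product end of the path and C2-C1 measuring 1.55 Å.

The next measure is the bond order, and the charges are IAO charges and the bond orders are of Wiberg's kind, in the IAO basis, at B3LYP-D3(BJ)/def2-SVP. The saddle point carries C3-C4 with a bond order of 0.13 at the transition state and C2-C1 with a bond order of 0.26. Among the bonds already present, the same structure has C4-C1 with a bond order of 1.62 and C2-N5 with a bond order of 1.40. Between the partners, partner A has given up 0.21 e of charge at the transition state, and partner B has taken up 0.21 e of charge at the transition state. Set against the product, C3-C4 has covered 14% of the way to its product bond order at the transition state, and C2-C1 has covered 26% of the way to its product bond order. The two forming bonds have made 20% of their change in bond order on average. These bond orders also yield a synchronicity of 0.69 at the transition state. The blind forecast that the transition state would be early holds: the saddle point is early.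

Energy comes last, and unless the sentence names something else, read every energy as electronic energy at ωB97M-V/def2-TZVP on geometries from B3LYP-D3(BJ)/def2-SVP in the gas phase and every barrier as measured from the complex of the two partners. From one end of the path to the other the calculation gives a -69.7 kcal/mol reaction energy at ωB97M-V/def2-TZVP//B3LYP-D3(BJ)/def2-SVP in the gas phase, in electronic energy, between the minima at the two ends of the path. Reaching the saddle point has its price, starting with 11.7 kcal/mol of electronic energy to distort partner A into its transition-state shape at B3LYP-D3(BJ)/def2-SVP in the gas phase. Next comes 2.9 kcal/mol of electronic energy to distort partner B into its transition-state shape at B3LYP-D3(BJ)/def2-SVP in the gas phase. Against these costs stands an electronic interaction energy of -18.6 kcal/mol between the two distorted partners at the transition state at B3LYP-D3(BJ)/def2-SVP in the gas phase. What, then, is the climb from the complex of the two partners? The barrier in electronic energy above the complex of the two partners in the gas phase, always with the saddle point and the minima on both sides as optimised at B3LYP-D3(BJ)/def2-SVP, comes to 4.0 kcal/mol at B3LYP-D3(BJ)/def2-SVP, 4.4 kcal/mol at B3LYP-D3(BJ)/def2-TZVP, 5.9 kcal/mol at M06-2X/def2-TZVP, 6.8 kcal/mol at ωB97X-D/def2-TZVP and 5.9 kcal/mol at ωB97M-V/def2-TZVP. The blind forecast of 9.0 kcal/mol for the barrier in electronic energy above the complex of the two partners at ωB97M-V/def2-TZVP//B3LYP-D3(BJ)/def2-SVP in the gas phase came out 3.1 kcal/mol too high.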